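Which bonds have to be made and broken in `C/[N+:9]([CH2-:7])=[CH:6]\C.C[CH:4]=[CH2:5]>>C[N:9]1[CH2:7][CH2:5][C@@H:4](C)[C@H:6]1C`? Two bonds form, C6-C4 and C7-C5. No link between two atoms is lost altogether: C6-N9 drops to a single bond, and C4-C5 drops to a single bond.

The step drawn here, read from left to right, is a 1,3-dipolar cycloaddition of an azomethine ylide to an alkene.

What are the two molecules on the left? The ylide `[CH2-:7]/[N+:9](C)=[CH:6]/C` carries a formal positive charge on N9 and a formal negative charge on C7, and its double bond joins N9 to C6. The alkene is propene, `[CH2:5]=[CH:4]C`, with its double bond between C4 and C5.

What sits at the reacting atoms? One methyl group stands on C6 and another on C4, while C7 and C5 are plain methylene ends.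

What stands on the right? One molecule, the pyrrolidine `C[C@@H:4]1[CH2:5][CH2:7][N:9](C)[C@@H:6]1C`, a five-membered ring of N9, C7, C5, C4 and C6 that bears no formal charge. C4 and C6 are neighbouring stereocentres in it, each with the configuration drawn.

A reaction energy here is the product side's energy less the reactant side's, taken between the separate, relaxed molecules of the two sides; geometries, harmonic frequencies and energies are all computed at B3LYP-D3(BJ)/def2-SVP in the gas phase; in this class two molecules become one. The correction of this step is +6.7 kcal/mol: its reaction energy is -71.0 kcal/mol in electronic energy and -64.3 kcal/mol with zero-point energy. The correction is a change in zero-point energy, the energy that every vibration keeps even at absolute zero: where two molecules join, part of their translation and rotation turns into new vibrations, which add to the product side's zero-point energy. Class aside, over 22,029 computed steps in which two molecules become one, none larger than 28 non-hydrogen atoms, the middle one of the corrections is +4.5 kcal/mol; four in five stay between +3.4 kcal/mol and +5.6 kcal/mol; a step of an unknown class can go by this: add 4.5 kcal/mol to its electronic reaction energy, give or take 1.1 kcal/mol. That count is mostly of cycloadditions, though, and a whole class of any kind can lie outside its margin. Within the class, over 449 counted steps, the correction has its median at +5.2 kcal/mol; +4.6 kcal/mol to +6.3 kcal/mol holds four of five; this step lies over that range. For a further step of the class: add 5.2 kcal/mol to its electronic reaction energy to obtain the one with zero-point energy; margin 1.1 kcal/mol, that range's farthest reach from its median; such a margin covers the correction alone and says nothing of how accurate either reaction energy is. For this step the count of molecules alone leads to -66.5 kcal/mol, the calculation to -64.3 kcal/mol: a gap of 2.2 kcal/mol, outside the count's margin of 1.1 kcal/mol. With the class known, -71.0 kcal/mol plus 5.2 kcal/mol comes to -65.8 kcal/mol, which leaves 1.5 kcal/mol to the computed -64.3 kcal/mol, outside the class's margin of 1.1 kcal/mol; on this step the class's rule is the closer of the two.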